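I start with what is drawn. The vinyl member is `C=C/[CH:4]=[N+:6](\C)[CH2-:1]` meeting `CS[C:5]#[CH:3]`. C1 is a methylene end with the formal negative charge. N6 carries the formal positive charge and a methyl group. C4 is double-bonded to N6 and carries the vinyl group. On the alkyne, C5 carries the methylthio group and C3 carries a hydrogen. The other member is `C/[N+:6]([CH2-:1])=[CH:4]\[C:7](C)=O`, with the same alkyne. There an acetyl group stands on C4. That is the one change, and it sits on an atom that gains a bond. The whole step for the vinyl member is `C=C/[CH:4]=[N+:6](\C)[CH2-:1].CS[C:5]#[CH:3]>>C=C[C@@H:4]1[N:6](C)[CH2:1][CH:3]=[C:5]1SC`. Two bonds form, C4-C5 and C1-C3. A ring of five atoms closes.

What should the change do? The forecaster reasoned that the filled orbital of the ylide would meet the empty orbital of the alkyne. It reasoned that an acetyl group would pull the negative charge into the carbonyl and lower that filled orbital. The forecaster argued that the acetyl ylide would have more stabilization to give up and would be a poorer donor toward C5. A vinyl group should stabilize the dipole far less and leave the filled orbital higher. The forecaster expected the vinyl member to reach its transition state more easily, and it guessed a size for that gap.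

Read every energy as electronic energy at ωB97M-V/def2-TZVP on geometries from B3LYP-D3(BJ)/def2-SVP in the gas phase unless the sentence names something else, and every barrier as measured from the separated molecules. The blind forecast that the vinyl member would have the lower barrier holds: the barrier in electronic energy above the separated molecules at ωB97M-V/def2-TZVP//B3LYP-D3(BJ)/def2-SVP in the gas phase for the vinyl member, -2.8 kcal/mol, is lower than that for the acetyl member, 1.7 kcal/mol. On the size of the gap, the blind forecast of 3.0 kcal/mol for the gap by which the vinyl member would lie below the other, both barriers taken in electronic energy above the separated molecules at ωB97M-V/def2-TZVP//B3LYP-D3(BJ)/def2-SVP in the gas phase, came out 1.5 kcal/mol too small, which counts as a hit. In the calculation, the barrier in electronic energy above the separated molecules at ωB97M-V/def2-TZVP//B3LYP-D3(BJ)/def2-SVP in the gas phase of the vinyl member lies 4.5 kcal/mol below that of the acetyl member. Beside that comes a second pair: the barrier in electronic energy above the separated molecules at B3LYP-D3(BJ)/def2-SVP in the gas phase for the acetyl member, -2.0 kcal/mol, is higher than that for the vinyl member, -5.1 kcal/mol.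

Now I look at each transition state. In the vinyl member the reacting atoms form a ring of five atoms. The acetyl member is s-cis: the carbonyl group on C4 has its oxygen on the same side of its bond to C4 as the double bond C4-N6. By bond order is meant the Wiberg bond order in the IAO basis, by charge the IAO charge, at B3LYP-D3(BJ)/def2-SVP. The transition state is early in both members.

The group stands on C4. I take C4-C5 now. C4-C5 stands at 10% of its change in bond order at the transition state of the vinyl member, and C4-C5 stands at 15% of its change in bond order at the transition state of the acetyl member. Then I take C1-C3, the bond at the end with no group. The share of its change in bond order that C1-C3 has made at the transition state of the acetyl member, 25%, is larger than that at the transition state of the vinyl member, 18%.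

Where does each step end? The products are `C=C[C@H]1C(SC)=CCN1C` for the vinyl member and `CSC1=CCN(C)[C@@H]1C(C)=O` for the acetyl member. On that last point, the reaction energy in electronic energy between the separate, relaxed molecules of the two sides at ωB97M-V/def2-TZVP//B3LYP-D3(BJ)/def2-SVP in the gas phase for the acetyl member, -76.9 kcal/mol, is higher than that for the vinyl member, -85.9 kcal/mol.

Back to the transition state, atom by atom. I begin at the carbon with the group: the charge on C4 at the transition state of the vinyl member, -0.13 e, is more positive than that at the transition state of the acetyl member, -0.19 e. C5 shows -0.25 e on C5 at the transition state of the vinyl member and -0.23 e on C5 at the transition state of the acetyl member. At C3, the charge on C3 at the transition state of the acetyl member, -0.28 e, and that at the transition state of the vinyl member, -0.27 e, are about the same. At C1, the charge on C1 at the transition state of the vinyl member, -0.28 e, is more negative than that at the transition state of the acetyl member, -0.21 e.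

Does the charge on C1 at the transition state go along with the barrier here?

In this pair the lower barrier in electronic energy above the separated molecules at ωB97M-V/def2-TZVP//B3LYP-D3(BJ)/def2-SVP in the gas phase goes with the more negative charge on C1 at the transition state.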